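`Cl[C:4]1=[CH:8]CC[CH:6]=[CH:2]1.NC(=O)[CH:5]=[CH2:9]`

Two new single bonds have to be made, C8-C5 forms and C6-C9 forms, when the diene `Cl[C:4]1=[CH:8]CC[CH:6]=[CH:2]1` meets the alkene `NC(=O)[CH:5]=[CH2:9]`. In the drawn structures C8-C4 drops to a single bond, C2-C6 drops to a single bond and C5-C9 drops to a single bond, while C4-C2 rises to a double bond. The reacting atoms form a ring of six atoms at the transition state, which has the exo shape with the diene s-cis, and the product is `NC(=O)[C@@H]1C[C@H]2C=C(Cl)[C@@H]1CC2`. How high is the barrier of this one saddle point, and how does the answer depend on the kind of energy quoted and on the zero of the count? A convention comes before any number: what follows is electronic energy at ωB97M-V/def2-TZVP on geometries from B3LYP-D3(BJ)/def2-SVP in the gas phase wherever nothing else is named, with each barrier counted from the separated molecules. On this footing the calculation finds a 17.1 kcal/mol barrier in electronic energy above the separated molecules at ωB97M-V/def2-TZVP//B3LYP-D3(BJ)/def2-SVP in the gas phase. Which value appears once the vibrations are let in? With the zero-point term the result is a 19.2 kcal/mol barrier in electronic energy with zero-point energy above the separated molecules at ωB97M-V/def2-TZVP//B3LYP-D3(BJ)/def2-SVP in the gas phase. The thermal terms lead to an 18.4 kcal/mol barrier in enthalpy above the separated molecules at ωB97M-V/def2-TZVP//B3LYP-D3(BJ)/def2-SVP in the gas phase. Next in the series stands a 32.7 kcal/mol barrier in free energy (harmonic, 1 atm) above the separated molecules at ωB97M-V/def2-TZVP//B3LYP-D3(BJ)/def2-SVP in the gas phase. What becomes of this value when the softest vibrations are handled otherwise? In the treatment after Grimme the entropy of each vibration is interpolated between that of a harmonic oscillator and that of a free rotor, moving toward the rotor as the vibration softens, while zero-point energy and enthalpy remain harmonic. With it the computed value is a 33.2 kcal/mol barrier in free energy (low modes after Grimme, 1 atm) above the separated molecules at ωB97M-V/def2-TZVP//B3LYP-D3(BJ)/def2-SVP in the gas phase. A change of standard state gives a 31.3 kcal/mol barrier in free energy (low modes after Grimme, 1 M) above the separated molecules at ωB97M-V/def2-TZVP//B3LYP-D3(BJ)/def2-SVP in the gas phase. The remaining question is the starting point of the count: what is the climb if the two molecules are taken as already associated? From that zero the same saddle point shows a 24.0 kcal/mol barrier in electronic energy above the complex of the two partners at ωB97M-V/def2-TZVP//B3LYP-D3(BJ)/def2-SVP in the gas phase. The corresponding free energy is a 27.7 kcal/mol barrier in free energy (harmonic, 1 atm) above the complex of the two partners at ωB97M-V/def2-TZVP//B3LYP-D3(BJ)/def2-SVP in the gas phase. At the level of the geometries, counted from the complex of the two partners the barrier in electronic energy at B3LYP-D3(BJ)/def2-SVP in the gas phase is 9.9 kcal/mol higher than counted from the separated molecules. Keep basis-set superposition in mind: with a double-zeta basis, partners that sit close use each other's basis functions, so the complex and the saddle point both come out a few kcal/mol too low relative to the separated molecules.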